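`C[O:1][C:4](C)(C=O)[CH:9]=[CH2:5]`

A: C4 carries four groups: the methoxy oxygen O1, a methyl group, the aldehyde group and a vinyl group, whose inner carbon is C9 and whose terminal methylene carbon is C5. The step as drawn is `C[O:1][C:4](C)(C=O)[CH:9]=[CH2:5]>>C[O:1][CH2:5]/[CH:9]=[C:4](/C)C=O`.

B: So O1 moves with its methyl group from C4 to C5?

A: Yes. C5-O1 forms and C4-O1 breaks. C5-C9 drops to a single bond and C4-C9 rises to a double bond. The aldehyde group and the methyl group stay on C4, and the reacting atoms at the transition state form a ring of four atoms.

B: What would one expect from the structures alone?

A: The forecaster argued that a suprafacial migration across three carbons would not be a well-allowed concerted motion. It expected C4-O1 to stretch first, with cationic or diradical character spreading over C4, C9 and C5. The forecaster thought that the methyl and the vinyl on C4 would help that character, while the aldehyde group would work against it. O1 should then swing over to C5.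

B: And the shape of the path, the height and the position of the saddle?

A: The forecaster concluded that the path would run in two stages through one saddle. It expected a high barrier because a carbon-oxygen single bond would have to be nearly cleaved before the new bond paid anything back. The forecaster judged that the transition state would be central, with the allyl part already partly delocalized.

B: Now to the calculation.

A: The level is B3LYP-D3(BJ)/def2-SVP in the gas phase and the energies are given in electronic energy, unless something else is named; a barrier is counted from the minimum at the reactant end of the path. Bond orders are Wiberg bond orders in the IAO basis and charges are IAO charges.

B: Where do C5-O1 and C4-O1 stand near the start of the stretch?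

A: 1% into the stretch of the path in which the bonds change, the electronic energy at B3LYP-D3(BJ)/def2-SVP in the gas phase stands at 20.1 kcal/mol above the minimum at the reactant end of the path; C5-O1 is 2.62 Å long (bond order 0.02), C4-O1 is 1.52 Å long (0.86).

B: Where does the transition state lie?

A: The transition state lies at 61% of the stretch of the path in which the bonds change. The blind forecast that the transition state would be central holds: judged by how far the bond changes have come at the transition state, 55% on average (under 40% early, over 60% late), the transition state is central; the per cent of the stretch says where it lies on the way, which is another measure.

B: How high is that saddle?

A: The calculation gives a barrier in electronic energy above the minimum at the reactant end of the path at ωB97M-V/def2-TZVP//B3LYP-D3(BJ)/def2-SVP in the gas phase that comes to 64.4 kcal/mol. The path's own figure is a barrier in electronic energy above the minimum at the reactant end of the path at B3LYP-D3(BJ)/def2-SVP in the gas phase that comes to 56.4 kcal/mol. The blind forecast of 44.0 kcal/mol for the barrier in electronic energy above the minimum at the reactant end of the path at B3LYP-D3(BJ)/def2-SVP in the gas phase came out 12.4 kcal/mol too low.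

B: Do C4-O1 and C5-O1 change together or one after the other?

A: C4-O1 is half changed at 35% of the stretch of the path in which the bonds change, and C5-O1 is half changed at 70% of that stretch. Concerning their sequence, the blind forecast that C4-O1 would change before C5-O1 along the path holds: along the path C5-O1 lags behind C4-O1. The forecast that the path would run in two stages does not hold: along the path the bonds change in one stage.

B: And C5-O1 and C4-O1 near the close of the stretch?

A: 98% into the stretch of the path in which the bonds change, the electronic energy at B3LYP-D3(BJ)/def2-SVP in the gas phase stands at 28.7 kcal/mol above the minimum at the reactant end of the path; C5-O1 is 1.53 Å long (bond order 0.89), C4-O1 is 2.39 Å long (0.03). The point at 98% of that stretch is not the path's end: its energy stands 32.4 kcal/mol above the minimum at the product end of the path. The step has a reaction energy of -3.7 kcal/mol in electronic energy between the minima at the two ends of the path at B3LYP-D3(BJ)/def2-SVP in the gas phase.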